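How high is the barrier for this step, and what do the two changing bonds look like at the saddle point: `C1[C@@H]([C@H](C[N:7]1C(CO)(C)C)C(=O)Nc1ccc(cc1)Cl)c1ccc(cc1)/C=C/C(Nc1c(N)cccc1)=O.[CH3:2][Br:5]>>CC(C)(CO)[N@+:7]1([CH3:2])C[C@H](C(=O)Nc2ccc(Cl)cc2)[C@@H](c2ccc(/C=C/C(=O)Nc3ccccc3N)cc2)C1.[Br-:5]`?

The forecaster reasoned that the lone pair on N7 should attack C2 on the side opposite Br5. In kind, the step is a substitution of halide by a tertiary amine.

Let us read the drawing slowly, one side at a time. In the reactants, N7 belongs to a five-membered ring and has three carbon neighbours: two ring carbons and a carbon that carries two methyl groups and a hydroxymethyl arm. C2 carries three hydrogens and Br5. In the products, C2 is the fourth carbon on N7, which bears a formal positive charge, and bromide stands apart. N7-C2 forms and C2-Br5 breaks.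

Now for the estimate made from those structures alone. The forecaster argued that three alkyl groups would make N7 a good donor. It reasoned that the carbon with the two methyl groups and the hydroxymethyl arm would hamper the approach and raise the barrier somewhat. The forecaster expected the large molecular framework to ease the growing charge. It assumed that pulling the charges apart would be costly with nothing around them. The forecaster reasoned that joining two molecules would add an entropy penalty to the electronic barrier. It concluded with one figure for the free energy barrier.

The two lengths came from the same thinking. The forecaster expected the separation of charge to demand a strong stretch of C2-Br5. It thought the groups around N7 would keep N7-C2 rather long.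

Now we can turn to the numbers. Behind both energies and geometries stands OrbMol v2 (a neural network potential). Barriers start from the separate molecules, in gas-phase free energy (low modes after Grimme, 1 atm and 298 K), save where noted.

The climb comes out as a 35.1 kcal/mol barrier. The blind forecast of 27.0 kcal/mol for the barrier turned out 8.1 kcal/mol too low. The path began from one starting conformer.

Next, look at the transition state itself. GFN2-xTB supplied both the charges and the Wiberg bond orders. The three reacting atoms appear with N7-C2-Br5 at 177° at the saddle. On the two partners, the substrate has given up charge at the transition state, and the bromomethane has taken up charge at the transition state. The two changing bonds carry a bond order of 0.40 for N7-C2 in the transition structure and a bond order of 0.54 for C2-Br5.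

Take the new bond now, beginning from the product, which has an N7-C2 length of 1.50 Å at the path's end. The transition state has N7-C2 at 1.96 Å in the transition structure. The forecast of 2.05 Å for N7-C2 ended up 0.09 Å too long.

The breaking bond remains, and the reactant side shows C2-Br5 of length 1.94 Å at the path's reactant end. At the saddle point we find C2-Br5 at 2.47 Å at the saddle point. The guess of 2.48 Å for C2-Br5 came out 0.01 Å too long. The potential approximates ωB97M-V/def2-TZVPD.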